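`C1C[N+:2]([O-:5])=[CH:6]C1.CCOC(=O)C[C:4]#[CH:3]`

We have two bonds to make on this board, C6-C3 and O5-C4, and we start from the reaction as drawn: `C1C[N+:2]([O-:5])=[CH:6]C1.CCOC(=O)C[C:4]#[CH:3]>>CCOC(=O)C[C:4]1=[CH:3][C@@H:6]2CCC[N:2]2[O:5]1`. No drawn bond breaks outright. Instead, C6-N2 drops to a single bond and C3-C4 drops to a double bond.

Let us read the partners slowly. On the left stands the nitrone `[O-:5][N+:2]1=[CH:6]CCC1`, a ring of five atoms with a positive N2, a negative O5 attached to it, and a double bond from N2 to C6. C6 carries one hydrogen, and the other three ring carbons are methylenes. Beside it stands the alkyne `[CH:3]#[C:4]CC(=O)OCC`. C3 is the terminal carbon with its hydrogen, C4 carries a methylene group, and that methylene carries the ester group. C6 and O5 belong to the nitrone, and C3 and C4 belong to the alkyne, so each new bond joins the two molecules. The step drawn here, read from left to right, is a 1,3-dipolar cycloaddition of a nitrone to an alkyne.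

On the right we have the product `CCOC(=O)C[C:4]1=[CH:3][C@@H:6]2CCC[N:2]2[O:5]1`, which holds two rings of five atoms sharing one bond. O5 stays on N2 and takes C4 as its second neighbour, and C3 keeps its hydrogen and takes C6 as a new neighbour. The ester group and its methylene are drawn alike on both sides, and so are the three ring methylenes.

Now we fix our terms for the numbers: unless something else is named, an energy here is an electronic energy at B3LYP-D3(BJ)/def2-SVP in the gas phase and a barrier is counted from the complex of the two partners. We also note that bond orders are Wiberg bond orders in the IAO basis.

We walk the path from the reactant end, with our eyes on C6-C3 and O5-C4: the point at 3% of the stretch of the path in which the bonds change has an electronic energy at B3LYP-D3(BJ)/def2-SVP in the gas phase of 8.2 kcal/mol above the complex of the two partners, with 2.61 Å for C6-C3 (bond order 0.06), 2.50 Å for O5-C4 (0.06).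

Where does the transition state lie? The transition state comes at 40% of the stretch of the path in which the bonds change.

How high does it stand? The calculation gives a 17.4 kcal/mol barrier above the complex of the two partners, in electronic energy at B3LYP-D3(BJ)/def2-SVP in the gas phase. Beside it stands a 19.6 kcal/mol barrier above the complex of the two partners, in electronic energy at ωB97M-V/def2-TZVP//B3LYP-D3(BJ)/def2-SVP in the gas phase.

Is this transition state early or late? At the transition state the two forming bonds stand, on average, at 32% of their change in bond order; under 40% counts as early and over 60% as late, so it is early; the per cent of the stretch measures something else, the place on the way. Along the path the bonds change in one stage.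

Where do C6-C3 and O5-C4 stand once the transition state is behind us? The point at 49% of the stretch of the path in which the bonds change has an electronic energy at B3LYP-D3(BJ)/def2-SVP in the gas phase of 16.1 kcal/mol above the complex of the two partners, with 2.06 Å for C6-C3 (bond order 0.49), 2.02 Å for O5-C4 (0.41).

The path goes on beyond the point at 49% of that stretch: the energy there is still 54.6 kcal/mol above the minimum at the product end of the path. For the step as a whole we have a reaction energy that comes to -38.5 kcal/mol between the minima at the two ends of the path, in electronic energy at B3LYP-D3(BJ)/def2-SVP in the gas phase.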